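Note to self on the acyl shift from oxygen to nitrogen in `C/[N:7]=[C:9](\C)[O:2][C:8](=O)C(C)(C)C`, which gives `C[C:9](=[O:2])[N:7](C)[C:8](=O)C(C)(C)C`. The forecaster saw the structures, the list of bonds that change, the level, the medium and the question asked, and it saw no number from the calculation. So start where it started. C8 is a carbonyl carbon carrying a tert-butyl group, and in the reactant it is bound to O2. O2 sits on C9, which also bears a methyl group and has a double bond to N7. N7 carries the other methyl group. N7 and O2 are both attached to C9, and the acyl group moves from one of them to the other. N7-C8 forms, O2-C8 breaks, C9-O2 rises to a double bond and C9-N7 drops to a single bond, all in the same step.

The forecaster reasoned that N7 would be the nucleophile and C8 the electrophile. It pictured C8 partly bound to both heteroatoms in a cyclic transition state. From that shape one would expect N7 to reach C8 at a poor angle, and that angle should cost energy. The tert-butyl group on C8 was thought to hinder the approach further. On the other side the forecaster expected a product considerably more stable than the reactant, since an amide-type carbonyl would replace an ester carbonyl and an imine. It reasoned that this driving force should keep the barrier from being prohibitive. From this balance the forecaster guessed a barrier.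

For the geometry the forecaster expected C8 to sit roughly midway between N7 and O2. It argued that the forming carbon-nitrogen bond should be somewhat shorter than the breaking carbon-oxygen bond because nitrogen would be the better nucleophile. It also thought, mistakenly, that the driving force would favour bond formation a little; by the Hammond postulate a downhill step tends to have an earlier transition state, with the new bond less formed. The forecaster concluded that the transition state would be central overall.

Now the calculation. The energies in these notes follow one convention: barriers are counted from the minimum at the reactant end of the path; unless something else is named they are given in free energy (harmonic, 1 atm), in the gas phase, at ωB97M-V/def2-TZVP//B3LYP-D3(BJ)/def2-SVP. The structure connecting the two ends of the path has a single imaginary frequency of 344i cm-1. On the geometries optimised at B3LYP-D3(BJ)/def2-SVP, the saddle point's and those of the minima on both sides, the barrier in free energy (harmonic, 1 atm) above the minimum at the reactant end of the path in the gas phase comes to 14.4 kcal/mol at B3LYP-D3(BJ)/def2-SVP, 14.1 kcal/mol at B3LYP-D3(BJ)/def2-TZVP, 17.2 kcal/mol at M06-2X/6-311+G(d,p), 13.7 kcal/mol at PBE0-D3(BJ)/def2-SVP and 15.5 kcal/mol at ωB97M-V/def2-TZVP. The blind forecast of 28.0 kcal/mol for the barrier in free energy (harmonic, 1 atm) above the minimum at the reactant end of the path at ωB97M-V/def2-TZVP//B3LYP-D3(BJ)/def2-SVP in the gas phase was 12.5 kcal/mol too high. For the step as a whole, the path comes with a -11.1 kcal/mol reaction energy in free energy (harmonic, 1 atm) between the minima at the two ends of the path at ωB97M-V/def2-TZVP//B3LYP-D3(BJ)/def2-SVP in the gas phase. Turning to the medium, going from the gas phase to the SMD (solvation model based on density) continuum model of acetonitrile at B3LYP-D3(BJ)/def2-SVP, in electronic energy, lowers the barrier, counted from the reactant at its lowest located minimum, by 1.4 kcal/mol. For the other solvent under the same model, going from the gas phase to the SMD (solvation model based on density) continuum model of toluene at B3LYP-D3(BJ)/def2-SVP, in electronic energy, lowers the barrier, counted from the reactant at its lowest located minimum, by 1.4 kcal/mol.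

Back to the geometry, one side of C8 at a time. Take the nitrogen side: the optimised geometry has N7-C8 measuring 1.43 Å at the product end of the path. The saddle point has N7-C8 measuring 1.90 Å at the transition state. The forecast of 1.75 Å for N7-C8 was 0.15 Å too short, which counts as a hit. On the oxygen side the computed geometry has O2-C8 measuring 1.41 Å at the reactant end of the path, and the saddle point has O2-C8 measuring 1.75 Å at the transition state. The forecast of 1.85 Å for O2-C8 was 0.10 Å too long, which counts as a hit. But the guess that the forming bond would be shorter than the breaking bond did not hold, as N7-C8 is the longer at the saddle point.

Now the electronic side, for which by bond order is meant the Wiberg bond order in the IAO basis, by charge the IAO charge, at B3LYP-D3(BJ)/def2-SVP. The charges on the three atoms around the moving group come in pairs. For the nitrogen the pair is -0.34 e on N7 at the reactant end of the path and -0.28 e on N7 at the transition state. For the leaving atom the pair is -0.36 e on O2 at the reactant end of the path and -0.44 e on O2 at the transition state. For the migrating carbon the pair is 0.54 e on C8 at the reactant end of the path and 0.49 e on C8 at the transition state.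

At the saddle point the two bonds at C8 appear as N7-C8 with a bond order of 0.42 and O2-C8 with a bond order of 0.49. The two bonds at C9 appear as C9-O2 with a bond order of 1.28 and C9-N7 with a bond order of 1.56. In the motion along the path, N7-C8 makes up 40% of the stretching of the two forming and breaking bonds in the imaginary mode, and O2-C8 makes up 60% of the stretching of the two forming and breaking bonds in the imaginary mode. As for distance covered, N7-C8 has covered 40% of the way to its product bond order at the transition state, and O2-C8 has covered 46% of the way to its product bond order. The two forming and breaking bonds have made 43% of their change in bond order on average. The calculation also has a synchronicity of 0.93 at the transition state. The blind forecast that the transition state would be central holds: this is a central transition state.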